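`COc1cccc([C@@H:7]2[CH:4]=[CH:9][CH2:6][S@:8](=O)[O:5]2)c1>>COc1cccc(/[CH:7]=[CH:4]\[CH:9]=[CH2:6])c1.O=[S:8]=[O:5]`

`O=[N+]([O-])c1cccc([C@H:7]2[CH:4]=[CH:9][CH2:6][S@@:8](=O)[O:5]2)c1>>O=[N+]([O-])c1cccc(/[CH:7]=[CH:4]\[CH:9]=[CH2:6])c1.O=[S:8]=[O:5]`

As drawn, from left to right, either reaction is a retro-hetero-Diels-Alder loss of sulfur dioxide from a sultine to a diene.

The single change between the two structures lies in the aryl group on C7: the 3-methoxyphenyl member carries a methoxy group on that benzene ring, and the 3-nitrophenyl member carries a nitro group at the same ring position. That position is meta to the ring carbon joined to C7. The aryl group therefore stands directly on a reacting atom, as C7 loses a bond in the reaction, whereas the methoxy or nitro group itself stands outside the reacting atoms. Each sultine is a six-membered ring made up of C7, C4, C9, C6, S8 and O5, with a double bond between C4 and C9 and a further oxygen on S8, outside the ring. In both members, two bonds break: C6-S8 and C7-O5. The ring comes apart into two molecules. C4-C7 rises to a double bond, as does C6-C9, and C9-C4 drops to a single bond. O5-S8 rises to a double bond. The four carbons C7, C4, C9 and C6 make up the diene chain, which has the aryl group on C7 and a methylene end at C6. S8, O5 and the second oxygen on S8 leave as sulfur dioxide, the same product in both members.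

One set of geometries, from B3LYP-D3(BJ)/def2-SVP, serves both kinds of energy, and the harmonic frequencies come from there too; all barriers here come from one level, B3LYP-D3(BJ)/def2-SVP, in the gas phase; a gap is called only where it is larger than 1.0 kcal/mol; a barrier means, for both members, the height above the reactant at its lowest located minimum; to get the zero-point-corrected energy, the harmonic vibrations' zero-point energy is added to the electronic energy. Each member's transition state is the exo one; the endo paths are not compared here.

In electronic energy, the 3-methoxyphenyl member has a barrier of 18.7 kcal/mol and the 3-nitrophenyl member one of 20.3 kcal/mol; the 3-methoxyphenyl member's is the lower by 1.6 kcal/mol.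

The barriers in the zero-point-corrected energy are 17.1 kcal/mol for the 3-methoxyphenyl member and 18.6 kcal/mol for the 3-nitrophenyl member; between the two lies a gap of 1.5 kcal/mol, the 3-methoxyphenyl member being the lower.

From electronic energy to the zero-point-corrected energy the 3-methoxyphenyl member's barrier moves by -1.6 kcal/mol and the 3-nitrophenyl member's by -1.7 kcal/mol: the gap (the 3-nitrophenyl member's barrier less the 3-methoxyphenyl member's) goes from +1.6 kcal/mol to +1.5 kcal/mol and so moves by 0.1 kcal/mol.

For the 289 pairs counted in this class, which 249 reactions make up, a barrier's move has a median size of 1.7 kcal/mol, a gap's move one of 0.1 kcal/mol, and eight of ten gaps move by no more than 0.2 kcal/mol; where the gap is called in electronic energy, in 148 pairs, the order holds in the zero-point-corrected energy in 146, turns in none and is too close to call in 2; the count takes in this pair too.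

If a further pair of this class is in question, the estimate of the gap in the zero-point-corrected energy is the gap in electronic energy, to within 0.2 kcal/mol in eight cases of ten; a barrier by itself moves by 1.7 kcal/mol in the median, at least twice as far as a gap (0.1 kcal/mol); the 0.2 kcal/mol comes from the spread of the gaps' moves and says nothing of the error of the harmonic treatment.

Here the gap moves by 0.1 kcal/mol, which is within the allowance of 0.2 kcal/mol; and the order stands: the lower barrier is the 3-methoxyphenyl member's in electronic energy and in the zero-point-corrected energy.

How often such an estimate holds was counted on some computed cases of the class; for further cases it may hold less often.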